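The first reaction is `O[c:11]1[cH:1][n:12][cH:8][nH:13]1>>[H]/[N:13]=[C:11](\O)[C@H:1]1[N:12]=[CH:8]1`, and the second reaction is `O=C1N[CH2:2][CH2:6][O:10]1>>O=C(N[CH3:2])[O+:10]=[CH-:6]`. Each is read by itself, with its own labels.

What goes into the first reaction is `O[c:11]1[cH:1][n:12][cH:8][nH:13]1`. It is a single molecule, a five-membered ring of three carbons and two nitrogens, with a hydroxyl group on one of the carbons. Walk round the ring by label: C11 carries the hydroxyl group, then comes C1 with one hydrogen, then N12 with none, then C8 with one hydrogen, then N13 with a hydrogen of its own, and N13 is joined back to C11. Count the bonds to hydrogen: one on the oxygen, one on C1, one on C8, one on N13, four altogether. Now the other side of the arrow, `[H]/[N:13]=[C:11](\O)[C@H:1]1[N:12]=[CH:8]1`. C8-N13 breaks, and the old ring is open. C1-C8 forms, and a new ring closes. The new ring is three-membered. Its corners are C1, N12 and C8, with a double bond drawn between N12 and C8. Outside it, C11 is still attached to C1 and still holds the hydroxyl group. C11-C1 drops to a single bond and C11-N13 rises to a double bond. N13 keeps its hydrogen and has C11 as its one heavy neighbour. C1 is drawn as a stereocentre, bonded to C11, N12, C8 and a hydrogen. Check the hydrogens again: the oxygen, C1, C8 and N13 each hold the one they held at the start. Every bond that forms or breaks here joins heavy atoms.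

All barriers here stand at ωB97M-V/def2-TZVP on geometries from B3LYP-D3(BJ)/def2-SVP in the gas phase; each barrier is counted from the minimum at the reactant end of the path. Temperature 298.15 K; zero-point and thermal terms from a frequency calculation at B3LYP-D3(BJ)/def2-SVP. For the first reaction, in kcal/mol: 98.7 in electronic energy, 94.8 with zero-point energy, 95.2 as an enthalpy, 94.3 as a free energy (harmonic, 1 atm), 94.4 as a free energy (low modes after Grimme, 1 M).

The second reaction starts from `O=C1N[CH2:2][CH2:6][O:10]1`. Again a single molecule and again a five-membered ring, here of three carbons, one nitrogen and one oxygen. One ring carbon is a carbonyl carbon, flanked by the ring nitrogen and the ring oxygen: a cyclic carbamate. The nitrogen carries one hydrogen and is joined to C2, a methylene carbon. C2 is joined to C6, the other methylene carbon, and C6 is joined to O10, the ring oxygen. H6 is one of the two hydrogens on C6. Bonds to hydrogen: one on nitrogen, two on C2, two on C6, five altogether. The product is `O=C(N[CH3:2])[O+:10]=[CH-:6]`. C2-C6 breaks, and the ring is open. C6-H6 breaks and C2-H6 forms: the hydrogen leaves one methylene carbon for its neighbour. C2 ends as a methyl group on the nitrogen. C6 ends with one hydrogen and with O10 as its one heavy neighbour, and C6-O10 rises to a double bond. The drawing puts a formal positive charge on O10 and a formal negative charge on C6. The carbonyl group and the nitrogen-hydrogen bond stand unchanged on both sides of the arrow. At the saddle point three of the four named atoms form a ring, and one changing bond lies outside it.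

The barrier of the second reaction, kind by kind, in kcal/mol: 94.4 (electronic energy), 89.3 (with zero-point energy), 89.5 (enthalpy), 89.2 (free energy, harmonic, 1 atm), 89.2 (free energy, low modes after Grimme, 1 M). A move of the standard state from 1 atm to 1 M changes neither free-energy barrier: one species goes in and one saddle point comes out in each reaction. What is left of the last step once the standard state is set aside, about 0.0 in the first reaction and about 0.0 kcal/mol in the second, is the low modes' treatment after Grimme.

Read off the lists of changing bonds, in the second reaction a hydrogen is among the atoms whose bonds form or break, in the first reaction none is; both start from one molecule and end as one. The drawings add to the list. Alike: each reactant is a five-membered ring with two heteroatoms in it, each ring is cut at one bond, and each product holds the atoms of its reactant, rearranged. Unlike: the imidazole ring is unsaturated throughout and bears a hydroxyl group, whereas the carbamate ring holds two saturated carbons and a carbonyl group. The cut in the first reaction falls between carbon and nitrogen, the cut in the second between two carbons. The first reaction ends with a ring, a three-membered one; the second ends as an open chain. Only the second product is drawn with formal charges. Two reactions that differ in all these ways are no controlled pair, and I treat them accordingly.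

With the ring contraction set against the ring opening, counted as the first reaction's barrier less the second's, the gap is +4.3 kcal/mol in electronic energy and +5.2 kcal/mol in free energy (low modes after Grimme, 1 M): it has moved by no more than 1.0 kcal/mol. The ring contraction moves heavy atoms alone, and the first reaction's zero-point step, -3.9 kcal/mol, lies below the first tenth of the 5,257 reactions from one molecule with no hydrogen among the atoms whose bonds form or break: median -1.9, first and last tenth -3.3 and -0.8 kcal/mol. H6 travels from C6 to C2, carbon to carbon, and the second reaction's zero-point step, -5.1 kcal/mol, lies between the first and the last tenth of the 830 reactions from one molecule, where a hydrogen goes from carbon to carbon: median -3.7, first and last tenth -5.2 and -2.7 kcal/mol. For the hydroxyimidazole and the cyclic carbamate side by side, the calculation finds that zero-point energy shifts the second reaction's barrier by -5.1 and the first reaction's by -3.9 kcal/mol; 1.2 kcal/mol lies between the two steps, and the lower one is the second reaction's. Bonds to hydrogen were counted off the drawings above, and the first reaction has four modes above 2,500 cm-1 in the reactant and four at the saddle point; the second has five and four; in both the first count equals the number of bonds to hydrogen atoms. C6-H6 is the bond to hydrogen that breaks, and of the two zero-point steps the modes above 2,500 cm-1 give -0.4 in the first reaction and -4.6 kcal/mol in the second, 4.2 kcal/mol apart, the lower in the second reaction; all other modes together give -3.5 in the first and -0.5 kcal/mol in the second. One pair is one pair, and a sceptic asks for others: as in 79 of 100 pairs of this kind, the reaction with a hydrogen among the atoms whose bonds form or break has the lower zero-point step. The modes above 2,500 cm-1 are the stretches of the bonds to hydrogen; in the second reaction the hydrogen whose bond breaks has no such stretch at the saddle point, and that stretch's zero-point energy comes off the barrier.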